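`CC(=O)OC[C:2]1=[C:7](C)[CH2:5][S:6](=O)(=O)[CH2:9]1`

The bonds to watch are C5-S6 and C9-S6, the two that tie the sulfur into the ring, and C5-C7, C7-C2 and C2-C9, the three links of the carbon backbone, in this reaction: `CC(=O)OC[C:2]1=[C:7](C)[CH2:5][S:6](=O)(=O)[CH2:9]1>>CC(=O)OC[C:2]([C:7](C)=[CH2:5])=[CH2:9].O=[S:6]=O`. As drawn, from left to right, this step is a cheletropic loss of sulfur dioxide from a 3-sulfolene to a diene. The starting material is a five-membered ring of four carbons and one sulfur, and the sulfur carries two oxygens, each drawn with a double bond. Going round the ring from the sulfur, S6 is bonded to the methylene carbon C5, C5 to C7, C7 by the ring's double bond to C2, C2 to the methylene carbon C9, and C9 back to S6. C7 bears a methyl group. C2 bears a side chain: a methylene joined through oxygen to an acetyl group, which makes the compound an acetate ester. C5 and C9 each carry two hydrogens and nothing else beyond their ring bonds. Two bonds break, C5-S6 and C9-S6. Both belong to S6, which leaves with its two oxygens as sulfur dioxide, and the ring is gone. Along the carbon backbone, C5-C7 rises to a double bond. C2-C9 rises to a double bond. C7-C2 drops to a single bond. The new molecule is an open-chain diene with a methylene end at C5 and another at C9, and the methyl group and the ester side chain remain on their carbons. No hydrogen changes its place, and the ester group has no bond that changes. On geometries from B3LYP-D3(BJ)/def2-SVP throughout: electronic energies in the gas phase, with barriers from the reactant at its lowest located minimum. Between B3LYP-D3(BJ)/def2-SVP and B3LYP-D3(BJ)/def2-TZVP this step's barrier moves by +5.8 kcal/mol: from 18.7 kcal/mol to 24.5 kcal/mol. Of its class 477 steps are computed alike: for them that move has a median of +5.2 kcal/mol, and eight of ten lie between +3.7 kcal/mol and +6.3 kcal/mol: this step lies inside that span. Add the class's median to a barrier at B3LYP-D3(BJ)/def2-SVP: in eight of ten or more of these steps the sum lay within 1.5 kcal/mol of the barrier at B3LYP-D3(BJ)/def2-TZVP; on a next step of the class allow for as much. On this step itself 18.7 kcal/mol with the median added gives 23.9 kcal/mol, 0.6 kcal/mol from the 24.5 kcal/mol at B3LYP-D3(BJ)/def2-TZVP: within that allowance. With the geometries unchanged, a better level, ωB97M-V/def2-TZVP, gives this step a barrier of 32.6 kcal/mol.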